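A: Start with what sits on the reacting atoms in `CO[C:8](=[O:6])[CH-:5][N+:9]#[C:1]c1cccc(Cl)c1>>CO[c:8]1[o:6][c:1](-c2cccc(Cl)c2)[n:9][cH:5]1`. C5 carries one hydrogen and the formal negative charge, and it stands between the ester carbon C8 and N9. C8 carries the methoxy group and the carbonyl oxygen O6. N9 has the formal positive charge and a triple bond to C1, and C1 carries the chlorophenyl ring.

B: And on the right of the arrow?

A: The product has a five-membered ring. Its atoms run O6, C1, N9, C5, C8 and back to O6. The ester carbonyl of the left side is gone from the right side: O6 sits in the ring, between C8 and C1. The methoxy group stays on C8, the chlorophenyl ring stays on C1, and C5 keeps its hydrogen.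

B: What do we call the step?

A: The step drawn here, read from left to right, is a ring closure of a C-acyl nitrile ylide to an oxazole.

B: Then the bonds that change.

A: Charges are IAO charges and bond orders are Wiberg bond orders in the IAO basis. C1-O6 forms, and it is the one new bond in the drawing. C8-O6 drops to a single bond. C5-C8 rises to a double bond. C1-N9 goes from the triple bond of the left side to a double bond in the ring as drawn. Along the path the bonds change in one stage.

B: Give me a scale for the energies.

A: What follows is electronic energy at B3LYP-D3(BJ)/def2-SVP in the gas phase, with each barrier counted from the minimum at the reactant end of the path, wherever nothing else is named.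

B: Where do C1 and O6 stand near the start?

A: At 4% of the stretch of the path in which the bonds change, the electronic energy at B3LYP-D3(BJ)/def2-SVP in the gas phase is 5.1 kcal/mol above the minimum at the reactant end of the path, with C1-O6 at 2.55 Å (bond order 0.10).

B: Where does the transition state lie?

A: The transition state lies at 36% of the stretch of the path in which the bonds change. Judged by how far the bond change has come at the transition state, 18% (under 40% early, over 60% late), the transition state is early; the per cent of the stretch says where it lies on the way, which is another measure.

B: How high is the barrier to it?

A: The climb comes out as a barrier of 6.5 kcal/mol at B3LYP-D3(BJ)/def2-SVP in the gas phase, in electronic energy, above the minimum at the reactant end of the path. Beside it stands a barrier of 6.2 kcal/mol at ωB97M-V/def2-TZVP//B3LYP-D3(BJ)/def2-SVP in the gas phase, in electronic energy, above the minimum at the reactant end of the path.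

B: Beyond the transition state, where do C1 and O6 stand?

A: At 49% of the stretch of the path in which the bonds change, the electronic energy at B3LYP-D3(BJ)/def2-SVP in the gas phase is 6.0 kcal/mol above the minimum at the reactant end of the path, with C1-O6 at 2.11 Å (bond order 0.33). From the point at 49% of that stretch the energy has 29.4 kcal/mol yet to fall to the minimum at the product end of the path. The step has a -23.4 kcal/mol reaction energy at B3LYP-D3(BJ)/def2-SVP in the gas phase, in electronic energy, between the minima at the two ends of the path.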